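A: Here is the structure. `[cH:3]1[c:5]([c:2]([C:9]#N)cc(c1)F)-[c:10]1[cH:6]c(cc[c:8]1[F:7])-c1cnc2n1ccc(C(F)(F)F)n2`

A: Start at the trifluoromethyl group, on a six-membered ring fused to a five-membered ring, with nitrogen in both. The five-membered ring bonds to a benzene ring that holds F7 on C8. Its C10 bonds to C5 of a second benzene ring, which holds a cyano group on C2 and a fluorine further round.

B: The moving part is C5-C10. What happens here is a rotation around the bond that joins two aromatic rings, through the plane.

A: What sits beside that bond?

B: Next to the axis, C3 bears a hydrogen, C2 bears a cyano group, C6 bears a hydrogen and C8 bears a fluorine.

A: And the route?

B: Going through the plane brings C2 past C6 and C3 past C8. The passage with C2 facing C8 was not computed.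

A: Where do the numbers come from?

B: The origin of both geometries and energies is the neural network potential OrbMol v2.

A: The forecaster worked blind from this drawing and this motion.

B: The forecaster saw one real ortho group on each ring, with the distant fluorine and the fused heteroaryl group only slightly altering conjugation. In the flat form the cyano carbon C9 faced H6 and F7 faced H3, which kept the large groups apart, and this was judged the easier passage, yet both contacts looked worse than the contact between hydrogens in plain biphenyl. The cyano contact was thought to cost more, its carbon being larger than fluorine, though its slim linear shape limited the clash, while the fluorine contact seemed mild and perhaps weakly attractive. Angle splaying at C5 and C10 and regained conjugation were expected to pay some of that cost back. The forecaster therefore began from the cost of flattening plain biphenyl and added a little for the substituents. For the start, the forecaster pictured rings twisted somewhat beyond biphenyl, the ortho groups being present but not bulky and the electron-poor rings conjugating only weakly.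

A: Barriers start from the first minimum, as gas-phase electronic energy, except where stated.

B: The turn passes through a saddle point 10.2 kcal/mol above the start in electronic energy, with 10.9 kcal/mol as the free energy of activation at 298 K (Grimme's treatment of low modes).

A: The barrier comes from one starting conformer.

B: On the barrier in electronic energy the forecaster offered 3.5 kcal/mol, which is 6.7 kcal/mol too low.

A: Where does the step end?

B: The step ends 3.7 kcal/mol above its start in electronic energy. In free energy at 298 K, end minus start is 3.1 kcal/mol. That leaves a barrier of 6.5 kcal/mol in electronic energy for the way back.

A: What was the source trained on?

B: The potential stands in for ωB97M-V in def2-TZVPD.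

A: Which contacts matter?

B: Where C2 passes C6, C9···H6 closes to 2.09 Å at the saddle. Where C3 passes C8, the nearest approach is H3···F7 at 1.96 Å.

A: What do the angle at C5 and the bond itself do?

B: The angle C2-C5-C10 passes from 121° through 124° at the transition state to 121°. Before the turn C5-C10 is 1.48 Å, at the saddle point 1.50 Å, after the turn 1.48 Å.

A: And the rings?

B: The torsion C2-C5-C10-C8 measures 176° in the transition structure. The twist of one ring against the other reads 5° at the saddle point, against about 55° before the turn and about 55° after the turn. For the twist at the start the guess came to 50°, about 5° too narrow.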